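`[CH:4]#[N+:3][NH-:9].CC[C:7](C)=[CH2:6]`

One group separates the two reactions: the substituent on C7 of the double bond is ethyl in `[CH2:6]=[C:7](C)CC` and acetyl(methyl)amino in `[CH2:6]=[C:7](C)N(C)C(C)=O`. The methyl group on C7, the methylene end C6 and the other molecule, `[CH:4]#[N+:3][NH-:9]`, stay as they are. In both reactions C4-C7 forms, N9-C6 forms, C4-N3 drops to a double bond and C7-C6 drops to a single bond, closing a ring of five atoms. C7 gains a bond, so the change sits directly on a reacting atom, and C6 is its neighbour.

A careful reader wants three things settled before saying anything about this group. How high is each barrier? Which new bond, if either, feels the change? Where does each step end?

A height needs a stated convention: unless something else is named, an energy here is an electronic energy at ωB97M-V/def2-TZVP on geometries from B3LYP-D3(BJ)/def2-SVP in the gas phase, and a barrier is counted from the separated molecules. For the two members, the calculation finds that going from the ethyl member to the acetyl(methyl)amino member raises the barrier in electronic energy above the separated molecules at ωB97M-V/def2-TZVP//B3LYP-D3(BJ)/def2-SVP in the gas phase by 1.3 kcal/mol, from 11.6 kcal/mol to 12.9 kcal/mol.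

That figure covers a whole step, and it has to be opened up at the transition state. The bonds and atoms there need a convention as well: the bond orders are of Wiberg's kind, in the IAO basis and the charges are IAO charges, at B3LYP-D3(BJ)/def2-SVP. Where on the path do the two saddle points stand? In the calculation, the transition state is early in both members.

The group stands on C7. The bond to examine then is C4-C7, the one that ends on that atom. How long is it in each member? C4-C7 at the transition state of the ethyl member, 2.29 Å, is shorter than that bond at the transition state of the acetyl(methyl)amino member, 2.33 Å. Next comes N9-C6, which closes at the neighbour C6. What length does the optimised structure have there? N9-C6 at the transition state of the acetyl(methyl)amino member, 2.30 Å, is shorter than that bond at the transition state of the ethyl member, 2.41 Å.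

Distances still leave the question of progress. For the acetyl(methyl)amino member, which of its two new bonds has come further? N9-C6 and C4-C7 are about equally far along at the transition state of the acetyl(methyl)amino member.

Charge is a separate matter, and C7 carries the group. What charge sits there? The charge on C7 at the transition state of the ethyl member, 0.02 e, is more negative than that at the transition state of the acetyl(methyl)amino member, 0.08 e. For the other reacting atoms, the two members are about the same in the charge on C4, the charge on N9 and the charge on C6, all at the transition state.

Then the end of the step. Both products hold the ring, with C7 bearing methyl and the varied group. How do the two reaction energies stand? Computed for both members, the reaction energy in electronic energy between the separate, relaxed molecules of the two sides at ωB97M-V/def2-TZVP//B3LYP-D3(BJ)/def2-SVP in the gas phase for the acetyl(methyl)amino member, -62.8 kcal/mol, is higher than that for the ethyl member, -65.6 kcal/mol.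

And what does the method behind the geometries make of the barriers? The barrier in electronic energy above the separated molecules at B3LYP-D3(BJ)/def2-SVP in the gas phase for the acetyl(methyl)amino member, 9.5 kcal/mol, is higher than that for the ethyl member, 8.2 kcal/mol.

Which distance at the transition state goes along with the barrier in this pair?

In this pair the lower barrier in electronic energy above the separated molecules at ωB97M-V/def2-TZVP//B3LYP-D3(BJ)/def2-SVP in the gas phase goes with the longer N9-C6 distance at the transition state.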